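Look at the reacting atoms of `C[C:4]1=[C:1]([OH:2])[C:6](=O)NC1=O>>[H]/[O+:2]=[C-:1]/[C:4]1(C)C(=O)N[C:6]1=O` and you find a methyl group on C4, a hydroxyl group on C1 and a carbonyl oxygen on C6. A carbon-carbon bond forms, a carbon-carbon bond breaks, a carbon-oxygen single bond becomes a double bond and a carbon-carbon double bond becomes a single bond: this step and the other members of its class, steps that start from one molecule, taken from a public data set and computed anew, share this pattern of bonds. In the steps of one class the same bonds change and the same ones share an atom; the members have at most 10 non-hydrogen atoms.

What is the reactant? You have a five-membered ring of four carbons and one nitrogen: C4, C1, C6, the nitrogen with its hydrogen, and a second carbonyl carbon that closes the ring onto C4. The two carbonyl groups flank the nitrogen, and the ring double bond joins C1 and C4.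

Which bonds change? C6-C1 breaks and C6-C4 forms. C1-C4 drops to a single bond, and C1-O2 rises to a double bond. At the saddle point, C1, C4 and C6 form a three-membered ring, and O2 lies outside it.

And what is new in the product? You now see a four-membered ring of C4, C6, the nitrogen and the second carbonyl carbon. C4 has four carbon neighbours: its methyl group, C1 and the two ring carbonyl carbons. C1 stands outside the ring with two neighbours, C4 and O2, and carries a formal negative charge; O2 carries its hydrogen and a formal positive charge.

B3LYP-D3(BJ)/def2-SVP, gas phase, for energies, geometries and harmonic frequencies alike; in this class one molecule passes through the saddle point, and both barriers count from the minimum at the reactant end of the path. No vibration is ever at rest; what all of them keep at absolute zero is the zero-point energy, and its change enters the barrier. This step's barrier goes from 83.4 kcal/mol in electronic energy to 81.3 kcal/mol with zero-point energy: by -2.1 kcal/mol. Over 65 counted steps of the class: a median correction of -1.9 kcal/mol, -2.5 kcal/mol to -1.4 kcal/mol for four in five; this step's correction lies inside that range. With 1.9 kcal/mol taken off, the electronic barrier met the barrier with zero-point energy within 0.6 kcal/mol in at least four of five counted steps; the same serves for a further step of the class. The rule's answer for this step is 81.5 kcal/mol, the calculated barrier 81.3 kcal/mol; they part by 0.2 kcal/mol: inside the margin.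

How often such an estimate holds was counted on some computed cases of the class; for further cases it may hold less often.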